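Here is our case for today, drawn with labels on the reacting atoms: `C/[CH:1]=[CH:9]/[CH2:8][O:6]/[CH:5]=[CH:3]\C(=O)C(F)(F)F>>C[C@@H:1]([CH:9]=[CH2:8])[C@@H:3](C(=O)C(F)(F)F)[CH:5]=[O:6]`. What sits where? Start at the left end. C1 carries a methyl group and a hydrogen, and a double bond joins it to C9. C9 is bonded to the methylene carbon C8, and C8 is bonded to the ether oxygen O6. The other neighbour of O6 is C5, a carbon with one hydrogen, and a double bond joins C5 to C3. C3 carries the trifluoroacetyl group, a ketone carbonyl with a trifluoromethyl group beside it. That carbonyl carbon has no label: it stays outside the bonds that change. So you have an open chain of six labelled atoms, with a double bond at each end and the oxygen in the middle.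

Now look at the right-hand side. What has become of the chain? C1 and C3 are bonded to each other, and C1 keeps its methyl group. C9 and C8 make up a vinyl group on C1. C3 holds the trifluoroacetyl group and an aldehyde group, made of C5 and O6. Both C1 and C3 carry four different groups in the product, and the drawing fixes the configuration at each. Nothing leaves and nothing joins, so the product is an isomer of the reactant. One new bond closes across the ends of the chain, one single bond in the middle is lost, and both double bonds change place. What shape do the reacting atoms take on the way? At the saddle point the calculation finds them in a ring of six atoms, a boat.

No structure was relaxed in a solvent: each number there rests on single points at the gas-phase geometries and is set against the gas phase; energies are electronic, at B3LYP-D3(BJ)/def2-SVP, the barrier counted from the minimum at the reactant end of the path; 0.5 kcal/mol or less counts as about the same. The calculation gives this rearrangement a barrier of 27.6 kcal/mol in the gas phase. In the conductor-like model acetonitrile lowers the barrier by 3.6 kcal/mol and toluene lowers it by 1.9 kcal/mol. In SMD acetonitrile lowers the barrier by 2.8 kcal/mol and toluene lowers it by 1.2 kcal/mol. For acetonitrile SMD leaves the barrier 0.8 kcal/mol above the conductor-like model's, the larger of the two gaps between the models. Charges are IAO charges. The labelled atoms are C1, C9, C8, O6, C5 and C3, and at them C3-C1 forms, O6-C8 breaks, C5-O6 rises to a double bond, C8-C9 rises to a double bond, C3-C5 drops to a single bond and C9-C1 drops to a single bond. The labelled atoms bear 0.12 e more charge, whatever its sign, at the transition state than at the reactant end of the path. In every 100 steps computed alike whose labelled atoms bear over 0.10 e more charge, signs aside, at the transition state, acetonitrile in the conductor-like model lowers the barrier in 64, raises it in 15 and leaves it about the same in 21: this step belongs to the 64 with the lower barrier; in SMD acetonitrile lowers this step's barrier.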